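`Fc1cccc([N:6]=[N+:8]=[N-:3])c1.C/[CH:9]=[CH:1]/C=O>>C[C@H:9]1[N:6](c2cccc(F)c2)[N:8]=[N:3][C@@H:1]1C=O`

`CC(C)[N:6]=[N+:8]=[N-:3].C/[CH:9]=[CH:1]/C=O>>CC(C)[N:6]1[N:8]=[N:3][C@@H:1](C=O)[C@@H:9]1C`

Each of the two reactions drawn here, read from left to right, is a 1,3-dipolar cycloaddition of an azide to an alkene.

The single change between the two structures is the group on N6: a 3-fluorophenyl ring in the 3-fluorophenyl member, an isopropyl group in the isopropyl member. That group is bonded directly to N6, one of the reacting atoms, which takes a new bond in the cycloaddition. In the 3-fluorophenyl member the fluorine stands on the benzene ring meta to the carbon that carries N6; in the isopropyl member N6 is attached to the carbon of the isopropyl group that bears two methyl groups. The rest of the azide is the same in both members: a chain of three nitrogen atoms, N6, N8 and N3, with a formal positive charge on N8 and a formal negative charge on N3. The alkene partner is identical in both reactions, an unsaturated aldehyde with a double bond between C9 and C1; C9 carries a methyl group and C1 carries the aldehyde group. Two bonds form in each member, N6-C9 and N3-C1. C9-C1 drops to a single bond, and N6-N8 drops to a single bond. Each product is a neutral ring of five atoms, N6, N8, N3, C1 and C9, with a double bond between N8 and N3. Its N6 carries the varied group, and C9 and C1 are both drawn as stereocentres.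

Two barriers that lie 1.0 kcal/mol or less apart count as too close to call; the kind of energy and the medium stay the same throughout: electronic energy, in the gas phase; either member's barrier starts from the separated molecules; each structure is the one optimised at B3LYP-D3(BJ)/def2-SVP, whatever the level of its energy. For the 3-fluorophenyl member the barrier at M06-2X/def2-TZVP is 21.3 kcal/mol, for the isopropyl member it is 17.5 kcal/mol: the isopropyl member has the lower barrier, by 3.8 kcal/mol. The 3-fluorophenyl member comes to a barrier of 18.6 kcal/mol at ωB97M-V/def2-TZVP, the isopropyl member to one of 15.2 kcal/mol; between the two lies a gap of 3.4 kcal/mol, the isopropyl member being the lower. Set against M06-2X/def2-TZVP, ωB97M-V/def2-TZVP moves the 3-fluorophenyl member's barrier by -2.7 kcal/mol and the isopropyl member's by -2.3 kcal/mol; the gap, the isopropyl member's barrier less the 3-fluorophenyl member's, goes from -3.8 kcal/mol to -3.4 kcal/mol: a move of 0.4 kcal/mol. With 490 pairs of 505 reactions of this class counted, the median size of a barrier's move is 2.3 kcal/mol, that of a gap's move 0.2 kcal/mol; 0.4 kcal/mol or less is the move of eight gaps in ten; among the 271 pairs with a called gap at M06-2X/def2-TZVP the order is the same at ωB97M-V/def2-TZVP for 256, the other way round for none and too close to call for 15; this pair is one of those counted. When a further pair of the class is taken up, the gap at ωB97M-V/def2-TZVP is estimated as the gap at M06-2X/def2-TZVP, plus or minus 0.4 kcal/mol in eight cases of ten; the barriers themselves move at least twice as far: 2.3 kcal/mol in the median against 0.2 kcal/mol; none of these numbers says how accurate either level is. This pair's gap moves by 0.4 kcal/mol, within the allowance of 0.4 kcal/mol; the order of the two holds, with the isopropyl member the lower at M06-2X/def2-TZVP as at ωB97M-V/def2-TZVP.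

How often such an estimate holds was counted on some computed cases of the class; for further cases it may hold less often.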